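`N#CC[C:2]1=[CH:8][C@@H:4](c2ccccc2)[N:5]=[N:1][CH2:7]1>>N#CC[C:2](/[CH:8]=[CH:4]/c1ccccc1)=[CH2:7].[N:5]#[N:1]`

`CO[C:2]1=[CH:8][C@H:4](c2ccccc2)[N:5]=[N:1][CH2:7]1>>CO[C:2](/[CH:8]=[CH:4]/c1ccccc1)=[CH2:7].[N:5]#[N:1]`

One class holds both reactions shown: taken from left to right as drawn, either one is a retro-Diels-Alder loss of dinitrogen from a 3,6-dihydropyridazine to a diene.

One swap separates the two structures: C2 carries a cyanomethyl group in the cyanomethyl member and a methoxy group in the methoxy member. Each left-hand side is one molecule, a six-membered ring with two adjacent nitrogens. Its atoms in ring order are C2, C8, C4, N5, N1 and C7, with C7 joined to C2. C8-C2 and N1-N5 are drawn double, C4 bears the phenyl group, and C7 is a methylene carbon.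

Each right-hand side is two molecules: dinitrogen, made of N1 and N5, and an open-chain diene with the carbon chain C7, C2, C8, C4. Note for later: the two bonds that break are C4-N5 and C7-N1, so the ring is gone and both nitrogens are free of carbon. No pair of atoms unbonded on the left-hand side is bonded on the right-hand side. The new features are changes of bond type: C2-C7 rises to a double bond, C4-C8 rises to a double bond, C8-C2 drops to a single bond, and N1-N5 rises to a triple bond.

The changed group is bonded to C2 on both sides, so it sits on an atom whose bonds change, C2-C7 and C8-C2. C2 is next to C7, which loses N1. On the right-hand side, C2 is an inner carbon of the diene, next to the methylene end.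

Only the medium changes; the reaction energies stay electronic and at B3LYP-D3(BJ)/def2-SVP; reaction energies are ranked with their signs, the more negative being the lower, and not ranked at 1.0 kcal/mol or less apart; structures are not part of the comparison: reactants and products are the gas-phase ones in both media; right-hand side less left-hand side, taken between the separate, relaxed molecules of the two sides: that is either member's reaction energy.

For the reaction energy in the gas phase the calculation returns -36.8 kcal/mol for the cyanomethyl member and -37.9 kcal/mol for the methoxy member; the two differ by 1.1 kcal/mol, with the methoxy member the lower.

The cyanomethyl member's reaction energy in a conductor-like polarizable continuum model of acetonitrile amounts to -34.0 kcal/mol, the methoxy member's to -35.0 kcal/mol: too close to call, the difference being 1.0 kcal/mol.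

The difference, the methoxy member's reaction energy less the cyanomethyl member's, is what a formal exchange would cost or give: the methoxy member's reaction forwards together with the cyanomethyl member's backwards.

The shifts from the gas phase to the conductor-like model of acetonitrile are +2.8 kcal/mol (the cyanomethyl member) and +2.9 kcal/mol (the methoxy member); the difference reads -1.1 kcal/mol in the gas phase and -1.0 kcal/mol in the conductor-like model of acetonitrile and so changes by 0.1 kcal/mol.

Within the class (315 counted pairs from 253 reactions), the median sizes are 3.2 kcal/mol for the shift of a reaction energy and 0.4 kcal/mol for the change of a difference; in eight pairs out of ten the change stays at 0.8 kcal/mol or less; a lower member can be named in the gas phase in 240 pairs: in the conductor-like model of acetonitrile the same member is lower in 221, the other in 1, and the call is too close in 18; this pair is part of that count.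

Looking ahead to the next pair of this class, take the difference as it stands in the gas phase and use that value in the conductor-like model of acetonitrile: eight pairs out of ten stay within 0.8 kcal/mol; in 221 of the 240 ranked pairs the lower member stays the same; one reaction energy alone shifts by 3.2 kcal/mol in the median, at least double the 0.4 kcal/mol of a difference; the 0.8 kcal/mol reflects how the differences scatter, not how accurate the continuum model is.

Held against that rule, this pair's difference changes by 0.1 kcal/mol, within the rule's 0.8 kcal/mol; the methoxy member lies lower in the gas phase, while in the conductor-like model of acetonitrile no lower member can be named.

How often such an estimate holds was counted on some computed cases of the class; for further cases it may hold less often.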